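The case begins with what the two drawings place on the reacting atoms. In `Clc1cccc([C:5]#[N+:6][O-:2])c1` the carbon C5 carries a chlorophenyl ring, with the chlorine meta to the point of attachment. C5 is triply bonded to N6, N6 bears a formal positive charge, and N6 is joined to O2, which bears a formal negative charge. The atoms C5, N6 and O2 form the reacting chain of this molecule. In `CO[C:7]#[CH:1]` the triple bond runs between C7 and C1. C7 carries a methoxy group through its oxygen, and C1 carries a single hydrogen. Each partner thus offers one substituted reacting carbon: C5 with its ring and C7 with its methoxy group. The two ends of the chain can meet the two ends of the triple bond in two ways.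

On the substituted carbon at carbon path the new bonds are C5-C7 and O2-C1, as in `Clc1cccc([C:5]#[N+:6][O-:2])c1.CO[C:7]#[CH:1]>>CO[c:7]1[c:5](-c2cccc(Cl)c2)[n:6][o:2][cH:1]1`. Its product is `CO[c:7]1[cH:1][o:2][n:6][c:5]1-c1cccc(Cl)c1`, where the carbon bearing the chlorophenyl ring stands next to the carbon bearing the methoxy group. On the substituted carbon at oxygen path the new bonds are C5-C1 and O2-C7, as in `Clc1cccc([C:5]#[N+:6][O-:2])c1.CO[C:7]#[CH:1]>>CO[c:7]1[o:2][n:6][c:5](-c2cccc(Cl)c2)[cH:1]1`. Its product is `CO[c:7]1[cH:1][c:5](-c2cccc(Cl)c2)[n:6][o:2]1`, where the methoxy carbon C7 is bonded to O2 and C5 is bonded to C1, the carbon bearing the hydrogen.

The forecaster reasoned that the methoxy group on C7 would polarise the triple bond strongly. The forecaster thought that C1 would then be the nucleophilic end and that C7 would be the electrophilic end. The forecaster reasoned that O2 would carry the nucleophilic character of the dipole and that the chlorophenyl ring would sharpen the electrophilic character of C5. The forecaster judged that C5 should pair with C1 and that O2 should pair with C7. The forecaster reasoned as well that the aryl group and the methoxy group would get in each other's way if C5 joined C7. The forecaster expected that the substituted carbon at oxygen path would have the lower barrier, and it guessed the size of the gap as well.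

Throughout what comes next, unless something else is named, barriers are counted from the separated molecules and given in electronic energy, in the gas phase, at ωB97M-V/def2-TZVP//B3LYP-D3(BJ)/def2-SVP. The blind forecast that the substituted carbon at oxygen path would have the lower barrier holds: the barrier in electronic energy above the separated molecules at ωB97M-V/def2-TZVP//B3LYP-D3(BJ)/def2-SVP in the gas phase on the substituted carbon at carbon path, 15.7 kcal/mol, is higher than that on the substituted carbon at oxygen path, 13.4 kcal/mol. As to the size of the gap, the blind forecast of 4.0 kcal/mol for the gap by which the substituted carbon at oxygen path would lie below the other, both barriers taken in electronic energy above the separated molecules at ωB97M-V/def2-TZVP//B3LYP-D3(BJ)/def2-SVP in the gas phase, came out 1.7 kcal/mol too large, which counts as a hit.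

What remains is to follow each path to its transition state, where the reacting atoms form a ring of five atoms in both cases. The questions there are how far apart the new partners still stand and how far each new bond has come. For that second question, bond orders are Wiberg bond orders in the IAO basis, at B3LYP-D3(BJ)/def2-SVP. One saddle point shows lengths of 2.24 Å for C5-C7 and 2.33 Å for O2-C1 at the transition state of the substituted carbon at carbon path. C5-C7 stands at 22% of its change in bond order, and O2-C1 stands at 18% of its change in bond order. The other saddle point shows lengths of 2.16 Å for C5-C1 and 2.71 Å for O2-C7 at the transition state of the substituted carbon at oxygen path. C5-C1 stands at 23% of its change in bond order, and O2-C7 stands at 11% of its change in bond order. Across the pair, the transition state is early in both paths.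

Setting the two saddle points side by side, the barrier in electronic energy above the separated molecules at ωB97M-V/def2-TZVP//B3LYP-D3(BJ)/def2-SVP in the gas phase of the substituted carbon at oxygen path lies 2.3 kcal/mol below that of the substituted carbon at carbon path. In the calculation, the substituted carbon at oxygen path is favoured over the substituted carbon at carbon path, of the paths computed. Beyond the saddle points lie the two products, and the reaction energy in electronic energy between the separate, relaxed molecules of the two sides at ωB97M-V/def2-TZVP//B3LYP-D3(BJ)/def2-SVP in the gas phase on the substituted carbon at carbon path, -88.0 kcal/mol, is higher than that on the substituted carbon at oxygen path, -95.5 kcal/mol. One comparison remains: the barrier in electronic energy above the separated molecules at B3LYP-D3(BJ)/def2-SVP in the gas phase on the substituted carbon at oxygen path, 7.9 kcal/mol, is lower than that on the substituted carbon at carbon path, 11.0 kcal/mol.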